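`C[C:9]#[N+:2][S-:3].COC(=O)[C:6]#[C:5]C(F)(F)F`

Bonds to make: C9-C5 forms between the methyl-bearing carbon of one molecule and the trifluoromethyl-bearing carbon of the other, and S3-C6 forms between the terminal sulfur and the ester-bearing carbon, both in the same step. Nothing on the list breaks outright. C9-N2 and C5-C6 are the bonds that change order: each is a triple bond as drawn in its starting molecule and a double bond in the drawn ring of the product.

Whole thing as labelled: `C[C:9]#[N+:2][S-:3].COC(=O)[C:6]#[C:5]C(F)(F)F>>COC(=O)[c:6]1[s:3][n:2][c:9](C)[c:5]1C(F)(F)F`.

Now the molecules, for later me. The three-atom partner is acetonitrile sulfide, `C[C:9]#[N+:2][S-:3]`. Its heavy-atom chain runs from the methyl carbon through C9 and N2 to S3, with a positive formal charge on N2 and a negative one on S3. C9 carries the methyl group, and S3 is terminal, with nothing else on it.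

The other molecule is the alkyne `COC(=O)[C:6]#[C:5]C(F)(F)F`, with C5 and C6 as its two triple-bonded carbons. C6 carries a methyl ester group, attached through the carbonyl carbon. C5 carries a trifluoromethyl group. Neither alkyne carbon bears a hydrogen.

The product is `COC(=O)[c:6]1[s:3][n:2][c:9](C)[c:5]1C(F)(F)F`, with a five-membered ring of three carbons, one nitrogen and one sulfur, and the nitrogen and sulfur are neighbours. Going round it: S3, N2, C9, C5, C6, and back to S3. The methyl group stays on C9, next to N2. The trifluoromethyl group stays on C5, between C9 and C6. The ester stays on C6, next to S3. Atom check: every heavy atom of both molecules is in the product, nothing leaves, and the product has no formal charges.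

For this reaction's class there is a card, counted over 39 reactions that we computed ourselves; as drawn, each is a 1,3-dipolar cycloaddition of a nitrile sulfide to an alkyne, and each has a path that joins its two ends; all of them pair a nitrile sulfide with an internal alkyne, and vary in the group on the nitrile sulfide's carbon and in the group on the beta carbon of the alkynoate. The level is ωB97M-V/def2-TZVP//B3LYP-D3(BJ)/def2-SVP in the gas phase, the energies are electronic, and a barrier counts from the separated molecules. The card's median barrier is 5.6 kcal/mol, and eight of ten of its barriers lie between 2.6 kcal/mol and 9.3 kcal/mol. How far such an estimate carries, the members show: left out in turn and given the median of the others, they are missed by 2.5 kcal/mol on the mean; for 44% of them the estimate lies within two kcal/mol. The card's estimate for this reaction, made without it, comes to 5.9 kcal/mol. The calculation gives a barrier of 4.2 kcal/mol. That lies inside the span of the card's middle eight tenths. At 1.7 kcal/mol too high, the estimate's miss is smaller than the card's mean error of 2.5 kcal/mol. At the saddle point, C9-C5 measures 2.30 Å to 2.51 Å in eight of ten of the card's reactions, 2.42 Å by the card's estimate and 2.39 Å in the calculation; S3-C6 measures 2.61 Å to 2.88 Å in eight of ten of the card's reactions, 2.70 Å by the card's estimate and 2.71 Å in the calculation. Judged by how far the bond changes have come, the transition state is early.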